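Look at the two molecules on the board: the fluorinated diene `F[C:6]([CH:2]=[CH2:5])=[CH2:1]` and the thioketone `C[C:7](c1ncco1)=[S:9]`, which carries a methyl group and an oxazole ring on C7. All four paths you will meet today start from this same pair. What differs between them? Two things: which end of the diene takes the sulfur, and whether the path goes by the name endo or exo.

The fluorine on C6 is the inner substituent of the diene. Put sulfur on C1, the neighbour of C6, and you have `F[C:6]([CH:2]=[CH2:5])=[CH2:1].C[C:7](c1ncco1)=[S:9]>>C[C@@:7]1(c2ncco2)[CH2:5][CH:2]=[C:6](F)[CH2:1][S:9]1`: C5-C7 forms and C1-S9 forms. Put sulfur on C5 instead, and you have `F[C:6]([CH:2]=[CH2:5])=[CH2:1].C[C:7](c1ncco1)=[S:9]>>C[C@:7]1(c2ncco2)[CH2:1][C:6](F)=[CH:2][CH2:5][S:9]1`: C1-C7 forms and C5-S9 forms. Either way, C1-C6, C2-C5 and C7-S9 drop to single bonds and C2-C6 rises to a double bond. The products are the six-membered rings `C[C@@]1(c2ncco2)CC=C(F)CS1` and `C[C@]1(c2ncco2)CC(F)=CCS1`.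

Each placement of the sulfur comes in an endo and an exo form, with the same bonds and the same product. That gives four names: endo sulfur near inner substituent, endo sulfur opposite inner substituent, exo sulfur near inner substituent and exo sulfur opposite inner substituent. On each of them, the reacting atoms form a ring of six atoms at the transition state.

What is open? How high is each barrier? Do the paths differ with the place of the sulfur, or with the name endo or exo? And how far has each new bond come at the transition state?

By bond order is meant the Wiberg bond order in the IAO basis, by charge the IAO charge, at B3LYP-D3(BJ)/def2-SVP. Begin with the endo path that puts sulfur near the fluorine. C5-C7 has covered 29% of the way to its product bond order at the transition state of the endo sulfur near inner substituent path, and C1-S9 has covered 44% of the way to its product bond order. How high is this transition state? What follows is electronic energy at ωB97M-V/def2-TZVP on geometries from B3LYP-D3(BJ)/def2-SVP in the gas phase, with each barrier counted from the separated molecules, wherever nothing else is named. This path has a 12.3 kcal/mol barrier in electronic energy above the separated molecules at ωB97M-V/def2-TZVP//B3LYP-D3(BJ)/def2-SVP in the gas phase on the endo sulfur near inner substituent path.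

Now move the sulfur to C5 and stay endo. C1-C7 has covered 33% of the way to its product bond order at the transition state of the endo sulfur opposite inner substituent path, and C5-S9 has covered 38% of the way to its product bond order. The calculation gives this path an 11.5 kcal/mol barrier in electronic energy above the separated molecules at ωB97M-V/def2-TZVP//B3LYP-D3(BJ)/def2-SVP in the gas phase on the endo sulfur opposite inner substituent path.

Next comes the exo form with sulfur on C1. C5-C7 has covered 26% of the way to its product bond order at the transition state of the exo sulfur near inner substituent path, and C1-S9 has covered 48% of the way to its product bond order. Here you find a 12.9 kcal/mol barrier in electronic energy above the separated molecules at ωB97M-V/def2-TZVP//B3LYP-D3(BJ)/def2-SVP in the gas phase on the exo sulfur near inner substituent path.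

The fourth path is exo, with sulfur on C5. C1-C7 has covered 29% of the way to its product bond order at the transition state of the exo sulfur opposite inner substituent path, and C5-S9 has covered 45% of the way to its product bond order. This one shows an 11.5 kcal/mol barrier in electronic energy above the separated molecules at ωB97M-V/def2-TZVP//B3LYP-D3(BJ)/def2-SVP in the gas phase on the exo sulfur opposite inner substituent path.

Set the two paths with sulfur on C5 side by side. The barrier in electronic energy above the separated molecules at ωB97M-V/def2-TZVP//B3LYP-D3(BJ)/def2-SVP in the gas phase of the exo sulfur opposite inner substituent path and that of the endo sulfur opposite inner substituent path lie 0.0 kcal/mol apart, which counts as about the same. The endo sulfur opposite inner substituent path and the exo sulfur opposite inner substituent path lie too close to name a winner. Across all four, the calculation has a range of 1.4 kcal/mol between the lowest and the highest value of the barrier in electronic energy above the separated molecules at ωB97M-V/def2-TZVP//B3LYP-D3(BJ)/def2-SVP in the gas phase in the series.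

What of sulfur near the fluorine against sulfur opposite it? Among the endo paths, the barrier in electronic energy above the separated molecules at ωB97M-V/def2-TZVP//B3LYP-D3(BJ)/def2-SVP in the gas phase on the endo sulfur near inner substituent path, 12.3 kcal/mol, and that on the endo sulfur opposite inner substituent path, 11.5 kcal/mol, are about the same. Among the exo paths, the barrier in electronic energy above the separated molecules at ωB97M-V/def2-TZVP//B3LYP-D3(BJ)/def2-SVP in the gas phase on the exo sulfur near inner substituent path, 12.9 kcal/mol, is higher than that on the exo sulfur opposite inner substituent path, 11.5 kcal/mol.

And the products? The ring with sulfur on C1 comes with a reaction energy of -39.6 kcal/mol in electronic energy between the separate, relaxed molecules of the two sides at ωB97M-V/def2-TZVP//B3LYP-D3(BJ)/def2-SVP in the gas phase on the endo sulfur near inner substituent path. The ring with sulfur on C5 comes with a reaction energy of -40.6 kcal/mol in electronic energy between the separate, relaxed molecules of the two sides at ωB97M-V/def2-TZVP//B3LYP-D3(BJ)/def2-SVP in the gas phase on the endo sulfur opposite inner substituent path.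

What does the sulfur itself carry at the saddle point? You can read it along the series: in rising order of the charge on S9 at the transition state: the endo sulfur opposite inner substituent path, -0.07 e; the exo sulfur opposite inner substituent path, -0.01 e, and the endo sulfur near inner substituent path, 0.00 e, about the same; the exo sulfur near inner substituent path, 0.03 e.

How do the two new bonds stand against each other? At the transition state of the endo sulfur opposite inner substituent path, C5-S9 and C1-C7 are about equally far along, while at the transition state of the exo sulfur near inner substituent path, C1-S9 is further along than C5-C7. And where on the way do these saddle points lie? The transition state is early in all four paths.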